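Exam question: in `CCC[C@@H:6]1[CH2:8][CH2:5][C:9]1=O>>CCC[CH:6]=[CH2:8].O=[C:9]=[CH2:5]`, what is each molecule, and which bonds between labelled atoms are gone or changed on the product side?

C6 carries a propyl chain and one hydrogen and is a stereocentre as drawn, C9 carries the carbonyl oxygen, and C5 and C8 are methylene carbons.

As drawn, from left to right, this step is a [2+2] cycloreversion of a cyclobutanone to a ketene and an alkene.

The ring atoms of the reactant, in order, are C6, C8, C5 and C9. The bonds C5-C8 and C6-C9 break, and no new pair of atoms is joined. The product side holds two separate molecules. The alkene `[CH2:8]=[CH:6]CCC` contains C6 and C8: C6-C8 rises to a double bond, C6 bears the propyl chain and one hydrogen, and C8 is the methylene end. The ketene `[CH2:5]=[C:9]=O` contains C5 and C9: C5-C9 rises to a double bond, C5 is the methylene end, and C9 bears the oxygen.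

The geometries come from B3LYP-D3(BJ)/def2-SVP and stay the same at both levels; the comparison is of electronic energies in the gas phase; by reaction energy is meant the difference between the separate, relaxed molecules of the two sides.

The reaction energy of this step is 28.0 kcal/mol at B3LYP-D3(BJ)/def2-SVP, 20.9 kcal/mol at B3LYP-D3(BJ)/def2-TZVP: a shift of -7.1 kcal/mol.

Within the class, over 53 counted steps, the shift has a median of -6.6 kcal/mol, eight of ten from -7.3 kcal/mol to -6.1 kcal/mol; among those counted, this step lies inside that span.

For a further step in this class, take 6.6 kcal/mol off the value at B3LYP-D3(BJ)/def2-SVP, and the result estimates its reaction energy at B3LYP-D3(BJ)/def2-TZVP, allowing 0.7 kcal/mol, as far as that span reaches from the median; such a margin covers the move from one level to the other and says nothing of the error left at the second.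

For this step the rule yields 28.0 kcal/mol less 6.6 kcal/mol, that is 21.4 kcal/mol, against 20.9 kcal/mol at B3LYP-D3(BJ)/def2-TZVP; 0.5 kcal/mol apart, inside the margin.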